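On seeing `C=[CH:6][O:3][CH:1](N)[CH3:2]>>N[CH:1]=[O:3].C=[CH:6][CH3:2]`, the first thought is of a methyl group migrating across four atoms. As drawn, C1 carries the amino group, the methyl carbon C2 and O3, while O3 is joined to the vinyl group through C6. Reading the two sides against each other, C1-C2 breaks, C2-C6 forms, C6-O3 breaks, and C1-O3 rises to a double bond. The reacting atoms C1, C2, C6 and O3 make up a ring of four atoms at the transition state.

The forecaster reasoned that a saturated alkyl group must bridge two centres at once through its single bonding orbital. It argued that the migrating carbon cannot stay well bonded to both ends of the shift. The forecaster concluded that this four-centre shift would be very costly. Three aids should soften that cost. The forecaster expected the amino group on C1 to donate into the developing carbonyl. It also expected the oxygen lone pair to assist the departure of C6 from O3. The gain from forming the amide carbonyl and a simple alkene should then pull the step forward. Even so, the forecaster judged that the barrier would stay above ordinary pericyclic values.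

For the geometry, the forecaster reasoned that C1-C2 must stretch a long way before the methyl group can bond to C6. It expected C6-O3 to start from a shorter distance and to break in concert. The forecaster pictured both breaking bonds as partly broken and C2-C6 as partly formed. It concluded that the transition state should sit centrally on the path, despite the energy released by the step.

What follows is electronic energy at ωB97M-V/def2-TZVP on geometries from B3LYP-D3(BJ)/def2-SVP in the gas phase wherever nothing else is named, with each barrier counted from the minimum at the reactant end of the path. For the climb to the four-atom ring, the calculation finds a barrier in electronic energy above the minimum at the reactant end of the path at ωB97M-V/def2-TZVP//B3LYP-D3(BJ)/def2-SVP in the gas phase that comes to 94.1 kcal/mol. The blind forecast of 58.0 kcal/mol for the barrier in electronic energy above the minimum at the reactant end of the path at ωB97M-V/def2-TZVP//B3LYP-D3(BJ)/def2-SVP in the gas phase lies 36.1 kcal/mol under the calculated value. The step as a whole comes with a reaction energy in electronic energy between the minima at the two ends of the path at ωB97M-V/def2-TZVP//B3LYP-D3(BJ)/def2-SVP in the gas phase that comes to -11.4 kcal/mol.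

Now the geometry, beginning with the bond that the methyl group leaves. The path starts with C1-C2 at 1.53 Å at the reactant end of the path, and the optimised saddle point has C1-C2 at 2.45 Å at the transition state. The forecast of 2.15 Å for C1-C2 is 0.30 Å shorter than the calculated value. The carbon-oxygen bond to the vinyl group comes next, with C6-O3 at 1.35 Å at the reactant end of the path and then C6-O3 at 1.45 Å at the transition state. The forecast of 1.95 Å for C6-O3 is 0.50 Å longer than the calculated value. The new carbon-carbon bond appears with C2-C6 at 2.00 Å, and the path ends with C2-C6 at 1.50 Å at the product end of the path.

How far has each bond come? By bond order is meant the Wiberg bond order in the IAO basis, by charge the IAO charge, at B3LYP-D3(BJ)/def2-SVP. The computed structure carries a bond order of 0.54 for C2-C6 at the transition state, a bond order of 0.20 for C1-C2 and a bond order of 0.85 for C6-O3. The bond that becomes the carbonyl shows a bond order of 1.20 for C1-O3. For the migrating carbon, the charges are -0.41 e on C2 at the reactant end of the path and -0.56 e on C2 at the transition state. For the carbon it leaves, they are 0.21 e on C1 at the reactant end of the path and 0.24 e on C1 at the transition state. In terms of progress, C2-C6 stands at 51% of its change in bond order, while C1-C2 stands at 80% of its change in bond order. C6-O3 stands at 23% of its change in bond order. Along the path C6-O3 lags behind C1-C2, and the path runs in two stages through a single transition state, with no minimum between them. On average the three forming and breaking bonds stand at 51% of their change in bond order at the transition state. The blind forecast that the transition state would be central holds: this is a central transition state.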